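When `F[C:6]F.CC[C:8](C)=[CH2:3]>>CC[C@@:8]1(C)[C:6](F)(F)[CH2:3]1` runs, how high is the barrier, and what does the transition state look like?

The forecaster thought of the carbene straight away: it reasoned that the two fluorine lone pairs would feed the empty p orbital of C6 and leave a stabilised, sluggish singlet. As drawn, from left to right, this step is an addition of a singlet carbene to an alkene (cyclopropanation). Partner A is `F[C:6]F`, which bears C6, and partner B is `[CH2:3]=[C:8](C)CC`, which bears C3 and C8.

Let us begin with what the drawing alone tells you. C6 carries two fluorine atoms and no other group. C3 is a methylene end, and C8 carries a methyl and an ethyl group. Two bonds form, C6-C3 and C6-C8. The C3-C8 double bond drops to a single bond. The product as drawn has a three-membered ring.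

Now follow the forecast from there. The forecaster reasoned that the approach should be lopsided, with one forming bond shorter than the other. It argued that the bond to C3 should be clearly further on than the bond to C8, since positive charge would build up at the tertiary-like C8. The forecaster assumed that the two alkyl groups on C8 would push the carbene away from that carbon, and it concluded that both effects should point the same way. The forecaster judged that so stabilised a carbene should have a real barrier to climb, but it reasoned that the alkyl groups on the alkene would make that barrier easier to cross. It guessed one figure for that barrier, counted from the separated molecules. It pictured an early transition state, with long forming bonds and a double bond stretched very little. It guessed a length for each forming bond, with the one to C3 the shorter and the one to C8 the longer.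

Now we can take the calculation one item at a time, beginning with the shape of the path. The path runs in one stage. The transition state has a single imaginary frequency of 341i cm-1.

Next come the two forming bonds, one at a time. The optimised transition state has C6-C3 at 1.98 Å at the transition state. The forecast of 2.25 Å for C6-C3 was 0.27 Å too long. The same structure has C6-C8 at 2.58 Å. The forecast of 2.55 Å for C6-C8 was 0.03 Å too short, which counts as a hit. For comparison, the finished ring has C6-C3 at 1.48 Å at the product end of the path and C6-C8 at 1.49 Å. Look also at the motion across the barrier top: of the stretching of the two forming bonds in the imaginary mode, C6-C3 makes up 80%.

Lengths alone leave open how far each bond has come, so we need bond orders, and a word on terms helps here: the charges are IAO charges and the bond orders are of Wiberg's kind, in the IAO basis, at B3LYP-D3(BJ)/def2-SVP. The transition state carries a bond order of 0.46 for C6-C3 at the transition state, a bond order of 0.31 for C6-C8 and a bond order of 1.48 for C3-C8. Measured along the whole path, C6-C3 has made 44% of its change in bond order, and C6-C8 has made 30% of its change in bond order. On average the two forming bonds stand at 37% of their change in bond order. The calculation also assigns a synchronicity of 0.80 at the transition state. The blind forecast that the transition state would be early holds: the transition state is early.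

That leaves the energies, and one convention covers them: unless something else is named, an energy here is an electronic energy at M06-2X/def2-TZVP on geometries from B3LYP-D3(BJ)/def2-SVP in the gas phase, and a barrier is counted from the separated molecules. Reaching the transition state means bending both partners out of their relaxed shapes. The electronic distortion energy of partner A at B3LYP-D3(BJ)/def2-SVP in the gas phase, 1.5 kcal/mol, is smaller than that of partner B, 6.1 kcal/mol. Against that cost stands an electronic interaction energy of -8.7 kcal/mol between the two distorted partners at the transition state at B3LYP-D3(BJ)/def2-SVP in the gas phase. For the step as a whole, the calculation gives a reaction energy in electronic energy between the separate, relaxed molecules of the two sides at M06-2X/def2-TZVP//B3LYP-D3(BJ)/def2-SVP in the gas phase that comes to -53.8 kcal/mol. Your first question has its answer in a barrier of 4.5 kcal/mol in electronic energy above the separated molecules at M06-2X/def2-TZVP//B3LYP-D3(BJ)/def2-SVP in the gas phase. The blind forecast of 8.0 kcal/mol for the barrier in electronic energy above the separated molecules at M06-2X/def2-TZVP//B3LYP-D3(BJ)/def2-SVP in the gas phase was 3.5 kcal/mol too high.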